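`C[S@@:7](=[O:9])[CH2:5][CH2:6]C=O>>C[S:7][OH:9].O=C[CH:6]=[CH2:5]`

`CC(=O)N[CH2:6][CH2:5][S@@:7](C)=[O:9]>>CC(=O)N[CH:6]=[CH2:5].C[S:7][OH:9]`

As drawn, from left to right, either reaction is a sulfoxide syn elimination.

In both reactions the reacting atoms are the same: a sulfur S7 carrying a methyl group and the oxygen O9, the methylene carbon C5 bound to S7, and the neighbouring carbon C6 bearing the hydrogen H6. Each reactant is a methyl sulfoxide with a two-carbon chain. In each reaction, H6-O9 forms, H6-C6 breaks, C5-S7 breaks, S7-O9 drops to a single bond, and C6-C5 rises to a double bond. The one group that differs stands directly on C6, the carbon of the breaking H6-C6 bond: a formyl group, bound through its carbon, in the formyl member, and an acetamido group, bound through its nitrogen, in the acetamido member. Both reactions give the same sulfur product, the sulfenic acid in which S7 carries O9 and O9 carries H6. The other product is an alkene of C5 and C6 with the group on C6: acrolein from the formyl member, the vinyl amide from the acetamido member.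

Gaps of 1.0 kcal/mol or less are left uncalled; electronic energy and the level B3LYP-D3(BJ)/def2-SVP apply to every barrier here; both members' barriers are counted from the reactant at its lowest located minimum; no structure is optimised anew in the solvent model: the geometries are the gas-phase ones. In the gas phase, the formyl member has a barrier of 13.7 kcal/mol and the acetamido member one of 27.9 kcal/mol; the gap is 14.2 kcal/mol, and the lower barrier is the formyl member's. In a conductor-like polarizable continuum model of toluene one finds a barrier of 14.7 kcal/mol for the formyl member and of 28.8 kcal/mol for the acetamido member: the two lie 14.1 kcal/mol apart, and the formyl member has the lower barrier. The formyl member's barrier moves by +1.0 kcal/mol from the gas phase to the conductor-like model of toluene, the acetamido member's by +0.9 kcal/mol; with its sign, as the acetamido member's barrier less the formyl member's, the gap reads +14.2 kcal/mol and then +14.1 kcal/mol: a move of 0.1 kcal/mol. For the 74 pairs counted in this class, which 69 reactions make up, by size, the median move is 1.0 kcal/mol for a barrier and 0.3 kcal/mol for a gap, and eight gaps of ten move by 0.8 kcal/mol or less; where the gap is called in the gas phase, in 59 pairs, the order holds in the conductor-like model of toluene in 54, turns in none and is too close to call in 5; this pair is one of those counted. For a further pair of this class, what the gap is in the gas phase serves as the estimate in the conductor-like model of toluene, and eight of ten stay within 0.8 kcal/mol of that; the barriers themselves move at least twice as far: 1.0 kcal/mol in the median against 0.3 kcal/mol; none of these numbers says how accurate the continuum model is. For this pair the gap's move is 0.1 kcal/mol: within the 0.8 kcal/mol that covers eight cases of ten; and the order stands: the lower barrier is the formyl member's in the gas phase and in the conductor-like model of toluene.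

How often such an estimate holds was counted on some computed cases of the class; for further cases it may hold less often.

Oxidised sulfur needs a larger basis than def2-SVP. On the same geometries the more reliable ωB97M-V/def2-TZVP gives gas-phase barriers of 22.2 kcal/mol for the formyl member and 39.9 kcal/mol for the acetamido member.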